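What do the two molecules in this step become, and which bonds change between them?

Start with the groups that sit on the reacting atoms in the reaction as drawn: `CO[C:9]([CH:6]=[CH2:8])=[CH2:4].O=C1OC[CH:7]=[CH:5]1>>CO[C:9]1=[CH:6][CH2:8][C@H:5]2C(=O)OC[C@H:7]2[CH2:4]1`. As drawn, from left to right, this step is a Diels-Alder reaction.

The molecule on the left, `[CH2:8]=[CH:6][C:9](=[CH2:4])OC`, is the diene, a chain of four carbons running C4, C9, C6, C8. A methoxy group sits on C9, an inner carbon of the diene. C6, the other inner carbon, carries one hydrogen, and C4 and C8 are the methylene ends. The second molecule, `O=C1[CH:5]=[CH:7]CO1`, is the dienophile, a five-membered ring ester with a double bond between C5 and C7, each of them carrying one hydrogen. C5 is bonded to the carbonyl carbon of the ester, and C7 to the ring methylene that carries the ring oxygen. The product, `CO[C:9]1=[CH:6][CH2:8][C@H:5]2C(=O)OC[C@H:7]2[CH2:4]1`, is one molecule with two rings: a six-membered carbon ring of C4, C9, C6, C8, C5 and C7, fused at C5 and C7 to the five-membered ring ester. Two bonds form, C8-C5 and C4-C7. The double bonds C9-C4, C8-C6 and C5-C7 each drop to a single bond, and C6-C9 rises to a double bond.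

All energies are electronic energies in the gas phase; by reaction energy is meant the difference between the separate, relaxed molecules of the two sides; one set of geometries, optimised at B3LYP-D3(BJ)/def2-SVP, serves both levels. At M06-2X/def2-TZVP this step's reaction energy is -41.8 kcal/mol; at ωB97M-V/def2-TZVP it is -44.0 kcal/mol; that is a shift of -2.2 kcal/mol. Within the class, over 4,069 counted steps, the shift has its median at -2.7 kcal/mol; -4.1 kcal/mol to -1.8 kcal/mol holds eight of ten; this step, one of those counted, lies inside that span. On a further step of the class, the reaction energy at ωB97M-V/def2-TZVP is estimated as the one at M06-2X/def2-TZVP less 2.7 kcal/mol; 1.4 kcal/mol is the margin (how far that span reaches from its median); the margin tells how well the one level can stand in for the other in this class, not how accurate either is. For this step the rule yields -41.8 kcal/mol less 2.7 kcal/mol, that is -44.5 kcal/mol; at ωB97M-V/def2-TZVP the calculation gives -44.0 kcal/mol, a gap of 0.5 kcal/mol, inside the margin.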